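A: Start at the reactant end, with every bond as drawn. The chain is `CC/[CH:5]=[CH:6]/[CH2:3][CH2:4]/[CH:2]=[CH:1]/C`. It has two double bonds, C1-C2 and C6-C5, and between them the saturated link made of C4 and C3.

B: And the product?

A: `CC[C@H:5]([C@@H:1](C)[CH:2]=[CH2:4])[CH:6]=[CH2:3]`. C1 and C5 are now joined, each carrying its alkyl group and a vinyl group, and C4 and C3 have become terminal methylene ends.

B: Then list the changes, bond by bond.

A: C1-C5 forms. C4-C3 breaks. C2-C4 rises to a double bond, and C3-C6 rises to a double bond. C1-C2 drops to a single bond, and C6-C5 drops to a single bond. The reacting atoms form a ring of six at the transition state, and the calculation has it as a chair.

B: Six bonds, one ring. What is open, then? Where on the path does the transition state lie? How long are C1-C5 and C4-C3 there, and how much bonding does each hold? How high is the barrier? And do the changes come in one stage or in several?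

A: Two conventions, so that the numbers can be read. On the energies, barriers are counted from the minimum at the reactant end of the path; unless something else is named they are given in electronic energy, in the gas phase, at B3LYP-D3(BJ)/def2-SVP. On the bonding, charges are IAO charges and bond orders are Wiberg bond orders in the IAO basis.

B: Take the stages before anything else.

A: Along the path the bonds change in one stage.

B: Then go to the middle of that stretch and look at the two sigma bonds of the ring, the one that opens and the one that closes.

A: The computed path shows that at 50% of the stretch of the path in which the bonds change the electronic energy at B3LYP-D3(BJ)/def2-SVP in the gas phase is 34.9 kcal/mol above the minimum at the reactant end of the path, with C1-C5 at 2.14 Å (bond order 0.44), C4-C3 at 2.15 Å (0.43).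

B: Where does the saddle point stand relative to that point?

A: The transition state lies at 52% of the stretch of the path in which the bonds change. By another measure, judged by how far the bond changes have come, the transition state is central.

B: When does each of the two sigma bonds pass the midpoint of its own change?

A: In the calculation C4-C3 reaches half of its change at 46% of the stretch of the path in which the bonds change. For the other bond, C1-C5 reaches half of its change at 53% of that stretch.

B: Now the height of the step itself.

A: The climb comes out as a barrier in electronic energy above the minimum at the reactant end of the path at B3LYP-D3(BJ)/def2-SVP in the gas phase that comes to 34.9 kcal/mol.

B: Is there a second opinion on the same geometries?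

A: Yes, single points on them give a barrier in electronic energy above the minimum at the reactant end of the path at ωB97M-V/def2-TZVP//B3LYP-D3(BJ)/def2-SVP in the gas phase that comes to 40.7 kcal/mol.

B: Then follow the path on toward the product end. What do the contact between C1 and C5 and the gap between C4 and C3 look like near the close of the stretch, and where is the energy?

A: On the product side, at 96% of the stretch of the path in which the bonds change the electronic energy at B3LYP-D3(BJ)/def2-SVP in the gas phase is 17.3 kcal/mol above the minimum at the reactant end of the path, with C1-C5 at 1.66 Å (bond order 0.90), C4-C3 at 2.60 Å (0.05).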